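How does a carboxyl group get from a nitrogen atom to an oxygen atom two bonds away while staying inside the same molecule? That is the question for today, and you can go quite some way with the drawing alone.

Look at the reactant, `C[N:1]([C:5](O)=[O:8])[C:9](=O)O`. N1 carries a methyl group and two carboxyl groups, one through C5 and one through C9. C5 has a hydroxyl group and the carbonyl oxygen O8. Now look at the product, `C/[N:1]=[C:5](\O)[O:8][C:9](=O)O`. What has happened? C9, with its own carbonyl oxygen and hydroxyl group untouched, has left the nitrogen and now hangs on O8. So N1-C9 breaks and C9-O8 forms. The framework in between has to pay for this: N1-C5 rises to a double bond, and C5-O8 drops to a single bond.

Which atoms take part? Count them round: N1, C5, O8, C9. The reacting atoms form a ring of four atoms at the saddle point, with C9 held between the atom it leaves and the atom it joins.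

That raises the real questions. How tightly is C9 held on each side while it crosses? Does it let go of nitrogen and only then find oxygen, or are the two events coupled?

Start with the distances. The geometry, optimised at B3LYP-D3(BJ)/def2-SVP, shows C9-O8 at 1.65 Å and N1-C9 at 1.84 Å at the transition state. To judge the stretch on the nitrogen side you need the starting value, which is an N1-C9 distance of 1.40 Å at the reactant end of the path. On the oxygen side the reference is a C9-O8 distance of 1.37 Å at the product end of the path.

Distances to different elements are awkward to weigh against each other, so turn to bond orders. Here the Wiberg bond order (IAO basis) of N1-C9 at the transition state, 0.44, is smaller than that of C9-O8, 0.55. And how far has each travelled along its own course? C9-O8 has come 59% of the way from its reactant to its product Wiberg bond order at the transition state, and N1-C9 has come 59% of the way from its reactant to its product Wiberg bond order. The answer to the coupling question is that at the transition state N1-C9 and C9-O8 are about equally far along. As for where the saddle point lies along the path, the transition state is central.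

Does the vibration that carries the molecule over the top tell you which bond moves? It has a single imaginary frequency of 438i cm-1; in it N1-C9 makes up 52% of the motion in the imaginary mode, and C9-O8 makes up 48% of the motion in the imaginary mode.

Now the price. What does this four-membered crossing cost, and where does it end? The energies are single points at B3LYP/def2-SVP on those geometries, in the gas phase, and they are what this model gives. For the end of the step the calculation gives a reaction energy of 27.9 kcal/mol in electronic energy between the minima at the two ends of the path at B3LYP/def2-SVP//B3LYP-D3(BJ)/def2-SVP in the gas phase. For the climb to the saddle point it gives a barrier of 48.5 kcal/mol in electronic energy above the minimum at the reactant end of the path at B3LYP/def2-SVP//B3LYP-D3(BJ)/def2-SVP in the gas phase.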